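How far does the barrier of this step shift between two kinds of calculation, and what do I allow for on a next step of its kind: `CC(=O)[N-:6][N+:8](C)=[CH2:2].CNC(=O)[CH:5]=[CH2:4]>>CNC(=O)[C@@H:5]1[CH2:2][N:8](C)[N:6](C(C)=O)[CH2:4]1`?

Two bonds have to be made, C2-C5 and N6-C4, and two double bonds give way to single ones: C2-N8 drops to a single bond, and C5-C4 drops to a single bond. As drawn, from left to right, this step is a 1,3-dipolar cycloaddition of an azomethine imine to an alkene.

Take the azomethine imine, the left-hand molecule, atom by atom. It holds an open chain of C2, N8 and N6. C2 is a methylene end, with two hydrogens, joined by a double bond to N8. N8 carries a methyl group and the formal positive charge. N6 is bonded to N8, carries the formal negative charge and bears an acetyl group, whose carbonyl carbon sits directly on N6. C2 and N6 are the two ends of that chain, and these ends are the atoms that take up the new bonds.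

Now the alkene, the right-hand molecule. C4 is its methylene end, with two hydrogens. C5 carries one hydrogen and the methylamide group, attached through the amide carbonyl carbon; the amide nitrogen bears a methyl group and one hydrogen. Read the pairing off the labels: C2 of the one molecule meets C5 of the other, and N6 meets C4.

The product holds a five-membered ring of C5, C2, N8, N6 and C4, three carbons and two nitrogens, with C2-C5 and N6-C4 as its new bonds. N8 bears its methyl group and N6 its acetyl group, both nitrogens neutral as drawn, and C5, drawn as a stereocentre, bears the methylamide group and one hydrogen.

Electronic energies in the gas phase, barriers from the complex of the two partners; both levels on geometries from B3LYP-D3(BJ)/def2-SVP. The barriers here count from the complex to which the two molecules first bind: at B3LYP-D3(BJ)/def2-SVP it lies 5.3 kcal/mol below them, and from them the barrier would read -0.8 kcal/mol, a negative number. One caution: in a basis of this size each partner borrows the other's basis functions once the two are close, which lowers the complex and the transition state by a few kcal/mol against the separated molecules (basis-set superposition). At B3LYP-D3(BJ)/def2-SVP this step's barrier is 4.5 kcal/mol, at ωB97M-V/def2-TZVP 7.4 kcal/mol: a move by +2.9 kcal/mol. For that change the class's median is +3.7 kcal/mol over 133 steps computed alike; eight of ten lie between +2.5 kcal/mol and +4.4 kcal/mol; this step lies inside that span. In eight of ten or more of these steps the class's median, added to the barrier at B3LYP-D3(BJ)/def2-SVP, gave the barrier at ωB97M-V/def2-TZVP to within 1.2 kcal/mol: on a next step of the class computed alike allow for that much. For this step the sum is 8.2 kcal/mol and the barrier at ωB97M-V/def2-TZVP 7.4 kcal/mol: 0.8 kcal/mol apart, within the allowance; taken as it is, the barrier at B3LYP-D3(BJ)/def2-SVP misses that at ωB97M-V/def2-TZVP by 2.9 kcal/mol; this step is one of the 133 steps counted.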